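Which groups sit on or next to the reacting atoms can be read from the drawing: `C/[N:1]=[CH:4]/[CH:3]=[C:5](/c1cccc(Cl)c1)[O:6][C:7](C)=O>>C[N:1](/[CH:4]=[CH:3]\[C:5](c1cccc(Cl)c1)=[O:6])[C:7](C)=O`. The step drawn here, read from left to right, is a 1,5-shift of an acyl group from oxygen to nitrogen.

What does the molecule on the left carry along its chain? N1 bears a methyl group and is double-bonded to C4, a carbon with one hydrogen. C4 is joined by a single bond to C3, which also has one hydrogen and is double-bonded to C5. C5 bears a phenyl group with a chlorine meta to the point of attachment, and it also bears O6. O6 links C5 to C7, the carbonyl carbon of an acetyl group. The reactant is an imine at one end and an enol acetate at the other.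

What has the molecule on the right become at those two ends? It is a ketone at C5 and an amide at N1, where the acetyl group stands on nitrogen beside the methyl group.

Which bonds differ between the two drawings? The acetyl carbon C7 passes from O6 to N1: the N1-C7 bond forms and the O6-C7 bond breaks. Along the chain between these two atoms, N1-C4 drops to a single bond, C4-C3 rises to a double bond, C3-C5 drops to a single bond, and C5-O6 rises to a double bond.

A barrier is counted from the reactant at its lowest located minimum; one level serves throughout, B3LYP-D3(BJ)/def2-SVP, and the energies are electronic; every structure stays as optimised in the gas phase; a solvent model changes the energy alone. The barrier of this step is 7.5 kcal/mol in the gas phase, 7.2 kcal/mol in a conductor-like polarizable continuum model of toluene, and the shift is -0.3 kcal/mol. With 155 steps of this class counted, the same change of medium shifts the barrier by -0.9 kcal/mol in the median, and by -1.5 kcal/mol to -0.2 kcal/mol in eight of ten; this step, itself counted, lies within that span. Where a further step of this class comes in, take 0.9 kcal/mol off its barrier in the gas phase to estimate the one in the conductor-like model of toluene; the margin on that is 0.7 kcal/mol, the farthest that the span runs from its median; the margin speaks of the shift alone and leaves open whether the continuum model is right; with 0.7 kcal/mol of margin on 0.9 kcal/mol, eight cases of ten share the sign of the shift, while its size runs from -1.5 kcal/mol to -0.2 kcal/mol. Carried out on this step, the rule gives 7.5 kcal/mol less 0.9 kcal/mol, that is 6.6 kcal/mol; the calculation in the conductor-like model of toluene gives 7.2 kcal/mol; the two lie 0.6 kcal/mol apart, inside the margin; the barrier in the gas phase, left as it is, lies 0.3 kcal/mol from the value computed in the conductor-like model of toluene: nearer than the rule's estimate.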